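The question is what barrier this step has in two kinds of calculation, where it stands among the steps of its class, and what that gives for a next step of the class. In `c1ccc([CH:7]=[N+:4]=[N-:8])cc1.FC(F)(F)[C:5]#[N:1]>>FC(F)(F)[C:5]1=[N:1][N:8]=[N:4][C@@H:7]1c1ccccc1`, a phenyl group and a hydrogen sit on C7, and a trifluoromethyl group sits on C5. As drawn, from left to right, this step is a 1,3-dipolar cycloaddition of a diazo compound to a nitrile. The left-hand molecule is phenyldiazomethane: C7 is double-bonded to N4, which carries the formal positive charge, and N4 is double-bonded to the terminal N8, which carries the formal negative charge. The right-hand molecule is trifluoroacetonitrile, in which C5 is triple-bonded to N1. The two ends of the diazo chain, C7 and N8, meet the two atoms of that triple bond. The new bond C7-C5 forms between the two carbons, and the new bond N8-N1 forms between the two nitrogens. Two bonds form and none breaks. C7-N4 drops to a single bond, and C5-N1 drops to a double bond. At the saddle point the reacting atoms form a ring of five atoms. The product holds a new ring of two carbons and three nitrogens and has no formal charges. In it, C7 bears four single bonds, to the hydrogen, the phenyl group, N4 and C5, and is a stereocentre. On geometries from B3LYP-D3(BJ)/def2-SVP throughout: electronic energies in the gas phase, with barriers from the separated molecules. 8.2 kcal/mol at B3LYP-D3(BJ)/def2-SVP, 11.4 kcal/mol at ωB97M-V/def2-TZVP: this step's barrier moves by +3.2 kcal/mol between the two. Among the 55 steps of its class computed alike the median move is +3.6 kcal/mol; between +2.9 kcal/mol and +7.6 kcal/mol lie eight of ten: this step lies inside that span. Here the allowance outweighs the class's median move, +3.6 kcal/mol; the barrier at ωB97M-V/def2-TZVP of a next step computed alike is estimated by its barrier at B3LYP-D3(BJ)/def2-SVP with the class's median added, give or take 4.0 kcal/mol: the sum lay that near in eight of ten or more of the steps counted. Taken as it is, this step's barrier at B3LYP-D3(BJ)/def2-SVP misses the one at ωB97M-V/def2-TZVP by 3.2 kcal/mol; with the median added the sum reads 11.8 kcal/mol and misses by 0.4 kcal/mol: within the allowance. This step is one of the 55 steps counted.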